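Start with what sits on the reacting carbons in `Cl[C:5]1=[CH:8]CC[CH:2]=[CH:3]1.NC(=O)[CH:1]=[CH2:6]>>NC(=O)[C@H:1]1[C@@H:2]2CC[C@@H:8]([C:5](Cl)=[CH:3]2)[CH2:6]1`. The step drawn here, read from left to right, is a Diels-Alder reaction.

The diene is `Cl[C:5]1=[CH:8]CC[CH:2]=[CH:3]1`, a six-membered carbon ring. A chlorine atom sits on C5, an inner carbon of the diene, and C5 carries no hydrogen. C3, the other inner carbon, bears one hydrogen. The two end carbons of the diene, C8 and C2, each bear one hydrogen, and a bridge of two methylene groups joins them to close the ring. C8 has the chlorine-bearing carbon as its neighbour, while C2 has C3 as its neighbour.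

The other molecule is `[CH2:6]=[CH:1]C(N)=O`, acrylamide. C1 bears the primary amide group and one hydrogen, and C6 is the methylene end of the double bond.

Two new carbon-carbon bonds are needed. C8-C6 forms between the diene end beside the chlorine-bearing carbon and the methylene end of acrylamide. C2-C1 forms between the other diene end and the amide-bearing carbon. Within the diene, C5-C3 rises to a double bond, C8-C5 drops to a single bond, and C3-C2 drops to a single bond. In acrylamide, C6-C1 drops to a single bond. The transition state is endo with the diene s-cis, and at that saddle point the reacting atoms form a ring of six atoms.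

The product, `NC(=O)[C@@H:1]1[CH2:6][C@H:8]2CC[C@@H:2]1[CH:3]=[C:5]2Cl`, is bicyclic, with C8 and C2 as its bridgeheads. One new bridge is the pair C6 and C1, with the amide group on C1. The chlorine remains on C5, which is now a carbon of the ring's one double bond.

Gas phase, electronic energies, barriers from the separated molecules; the geometries come from B3LYP-D3(BJ)/def2-SVP. From M06-2X/def2-TZVP to ωB97M-V/def2-TZVP this step's barrier goes from 16.8 kcal/mol to 17.5 kcal/mol: by +0.7 kcal/mol. Of its class 3,831 steps are computed alike: for them that move has a median of +0.7 kcal/mol, and eight of ten lie between -0.2 kcal/mol and +1.2 kcal/mol: this step lies inside that span. In eight of ten or more of these steps the class's median, added to the barrier at M06-2X/def2-TZVP, gave the barrier at ωB97M-V/def2-TZVP to within 0.9 kcal/mol: on a next step of the class computed alike allow for that much. Tried on this step: 17.5 kcal/mol expected, 17.5 kcal/mol found at ωB97M-V/def2-TZVP: off by 0.0 kcal/mol, inside the allowance.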